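The forecaster could see the structures and the bonds that change, and it could see no number of the calculation. The reaction as drawn is `CC[S+:3]([CH2:8][CH3:9])[CH-:7]CC(C)C>>[CH2:9]=[CH2:8].CC[S:3][CH2:7]CC(C)C`. As drawn, from left to right, this step is an alpha',beta elimination of a free sulfonium ylide over five centres, the ylide carbon taking the beta hydrogen, giving an alkene and a sulfide.

What can be read from the drawing? S3 carries the formal positive charge and bears two ethyl groups, one of them built from C8 and C9. C7, bonded to S3, carries the formal negative charge and is the first carbon of the isopentyl chain. H9-C7 forms, H9-C9 breaks and C8-S3 breaks, while C9-C8 rises to a double bond. The atoms S3, C8, C9, H9 and C7 make up the five centres.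

What might be reasoned from this alone? The forecaster reasoned that C7 should act as the internal base. The forecaster thought that C7 should be a strong base with nothing in the isopentyl or ethyl groups to hinder it, and it judged the barrier from those two points. The forecaster reasoned that a zwitterion going to two neutral molecules should have a large driving force, which should pull the transition state toward the reactant side. Reaching the cyclic array should cost real distortion, and that distortion should keep H9 between its old and new carbons. The forecaster reasoned that C8-S3 should stretch past a normal single bond, and it thought that this bond should remain far from broken. The forecaster concluded that the transition state would be central.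

How high is the climb? The level is ωB97M-V/def2-TZVP//B3LYP-D3(BJ)/def2-SVP in the gas phase, the energies are given in electronic energy and a barrier is counted from the minimum at the reactant end of the path, unless something else is named. The step as a whole comes with a -29.9 kcal/mol reaction energy in electronic energy between the minima at the two ends of the path at ωB97M-V/def2-TZVP//B3LYP-D3(BJ)/def2-SVP in the gas phase. For the climb itself, the calculation arrives at a barrier that comes to 18.4 kcal/mol in electronic energy above the minimum at the reactant end of the path at ωB97M-V/def2-TZVP//B3LYP-D3(BJ)/def2-SVP in the gas phase. The blind forecast of 23.0 kcal/mol for the barrier in electronic energy above the minimum at the reactant end of the path at ωB97M-V/def2-TZVP//B3LYP-D3(BJ)/def2-SVP in the gas phase was 4.6 kcal/mol too high.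

Where does the hydrogen stand at the saddle point? The two ends of the path give H9-C9 measuring 1.10 Å at the reactant end of the path and H9-C7 measuring 1.10 Å at the product end of the path. The optimised saddle point has H9-C9 measuring 1.23 Å at the transition state and H9-C7 measuring 1.69 Å. The forecast of 1.45 Å for H9-C7 was 0.24 Å too short.

What of the carbon-sulfur bond? The reactant has C8-S3 measuring 1.87 Å at the reactant end of the path, and the saddle point shows C8-S3 measuring 2.36 Å at the transition state. The forecast of 2.25 Å for C8-S3 was 0.11 Å too short, which counts as a hit.

How far has the electronic change gone on the way up? Charges are IAO charges and bond orders are Wiberg bond orders in the IAO basis, at B3LYP-D3(BJ)/def2-SVP. On the two atoms with formal charges, the reactant has 0.70 e on S3 at the reactant end of the path and -0.64 e on C7. The saddle point has 0.43 e on S3 at the transition state and -0.46 e on C7. Its three drawn bonds appear as H9-C7 with a bond order of 0.27, H9-C9 with a bond order of 0.68 and C8-S3 with a bond order of 0.41. Beside them stands C9-C8 with a bond order of 1.27. H9-C7 has covered 28% of the way to its product bond order, and H9-C9 has covered 28% of the way to its product bond order. C8-S3 has covered 51% of the way to its product bond order. On average the three forming and breaking bonds stand at 36% of their change in bond order, with a synchronicity of 0.79 at the transition state. The blind forecast that the transition state would be central does not hold: this is an early transition state.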